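Let me begin with what the forecaster could see. It had the two structures, the bonds that change, the level, the medium and the question. It had nothing from the calculation: every energy, distance and bond order stayed hidden from it. I will keep that order and read the drawing before I touch a result.

The step as drawn: `C[BH-:5](C)[O+:1]=[CH:2]c1cccc(F)c1>>C[B:5](C)[O:1][CH2:2]c1cccc(F)c1`. As drawn, from left to right, this step is a hydride shift from boron to carbon in the Lewis adduct of a borane and a carbonyl compound.

What do I see on the left? B5 carries two methyl groups and H5, and it bears a formal negative charge. O1 is bonded to B5 and bears a formal positive charge. O1 is double bonded to C2. C2 carries one hydrogen of its own and an aryl ring with a fluorine in the meta position. On the right both formal charges are gone. The former H5 is bonded to C2 now, and B5 keeps its two methyl groups and O1. So H5-C2 forms, B5-H5 breaks and C2-O1 drops to a single bond.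

Now the forecaster's reasoning. The forecaster judged the hydrogen on B5 to be hydridic and C2 to be strongly electrophilic. It reasoned that the shift would relieve both charges at once. It concluded that the step should be strongly downhill. It inferred an early transition state from that.

The barrier came next. The forecaster thought the two methyl groups on B5 would make H5 more hydridic and lower the barrier. It expected the aryl ring on C2 to stabilize the reactant and raise the barrier slightly. It assumed the meta fluorine would counteract this to a small degree. It reasoned that H5 would have to pass close to O1 and that this would cost something. It argued that the bond from B5 to O1 would hold the partners in place and keep the shift facile. The forecaster guessed one value for the barrier from this balance. It then guessed one length for each of the two bonds.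

Now I open the calculation and take one question at a time. I start with the breaking bond. The optimised structures give B5-H5 measuring 1.23 Å at the reactant end of the path. Next comes B5-H5 measuring 1.26 Å at the transition state. The forecast of 1.38 Å for B5-H5 is 0.12 Å longer than the calculated value.

I turn to the forming bond and take its finished side to begin with. The path ends with H5-C2 measuring 1.10 Å at the product end of the path. The saddle point has H5-C2 measuring 1.95 Å at the transition state. The forecast of 1.50 Å for H5-C2 is 0.45 Å shorter than the calculated value.

Now the energies. Barriers are counted from the minimum at the reactant end of the path; unless something else is named they are given in electronic energy, in the gas phase, at ωB97M-V/def2-TZVP//B3LYP-D3(BJ)/def2-SVP. How much does the whole step release? The calculation puts it at a -42.8 kcal/mol reaction energy in electronic energy between the minima at the two ends of the path at ωB97M-V/def2-TZVP//B3LYP-D3(BJ)/def2-SVP in the gas phase.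

And how high is the pass on the way there? With the saddle point and the minima on both sides kept as optimised at B3LYP-D3(BJ)/def2-SVP, the barrier in electronic energy above the minimum at the reactant end of the path in the gas phase comes to 12.7 kcal/mol at B3LYP-D3(BJ)/def2-SVP, 12.5 kcal/mol at B3LYP-D3(BJ)/6-31G(d), 12.4 kcal/mol at B3LYP-D3(BJ)/def2-TZVP, 12.5 kcal/mol at ωB97X-D/def2-SVP and 11.9 kcal/mol at ωB97M-V/def2-TZVP. The blind forecast of 9.0 kcal/mol for the barrier in electronic energy above the minimum at the reactant end of the path at ωB97M-V/def2-TZVP//B3LYP-D3(BJ)/def2-SVP in the gas phase lies 2.9 kcal/mol under the calculated value.

What does a surrounding medium do to that height? Going from the gas phase to the SMD (solvation model based on density) continuum model of toluene at B3LYP-D3(BJ)/def2-SVP, in electronic energy, raises the barrier, counted from the reactant at its lowest located minimum, by 1.6 kcal/mol. For the other medium, going from the gas phase to the SMD (solvation model based on density) continuum model of acetonitrile at B3LYP-D3(BJ)/def2-SVP, in electronic energy, raises the barrier, counted from the reactant at its lowest located minimum, by 3.1 kcal/mol.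

That leaves the look of the saddle point. The bond orders are of Wiberg's kind, in the IAO basis and the charges are IAO charges, at B3LYP-D3(BJ)/def2-SVP. Along the path the bonds change in one stage. I follow the charges on three atoms from one point of the path to the other. For the boron I read B5 with a charge of 0.09 e at the reactant end of the path and B5 with a charge of 0.15 e at the transition state. The migrating hydrogen has H5 with a charge of -0.07 e at the reactant end of the path and H5 with a charge of -0.02 e at the transition state. The receiving carbon has C2 with a charge of 0.26 e at the reactant end of the path and C2 with a charge of 0.29 e at the transition state.

Then the bonds themselves. The saddle point carries an H5-C2 bond order of 0.10 and a B5-H5 bond order of 0.78. Around O1 I find a C2-O1 bond order of 1.43 and a B5-O1 bond order of 0.50.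

How far along is all this? H5-C2 has covered 11% of the way to its product bond order, and B5-H5 has covered 17% of the way to its product bond order. On average the two forming and breaking bonds stand at 14% of their change in bond order. The blind forecast that the transition state would be early holds: the saddle point is early.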